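I start at the reactant end, with the structures. The step as drawn is `CC[N:1]=[N+:2]=[N-:3].N#CC[C:4]1=[CH:9]CCCC1>>CC[N:1]1[N:2]=[N:3][C@:4]2(CC#N)CCCC[C@H:9]12`. The step drawn here, read from left to right, is a 1,3-dipolar cycloaddition of an azide to an alkene.

I take the azide `CC[N:1]=[N+:2]=[N-:3]`. An ethyl group stands on N1, and the chain of nitrogens runs N1, N2, N3. N2 bears the formal positive charge and N3 bears the formal negative charge. N1 and N3 are the two ends of that chain.

Now the alkene `N#CC[C:4]1=[CH:9]CCCC1`. Its ring has six carbons, with a double bond between C4 and C9. C4 also bears the cyanomethyl group, and C9 bears one hydrogen. The other four ring carbons are methylene groups. C4 and C9 are the two ends of the double bond.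

Next I read the product `CC[N:1]1[N:2]=[N:3][C@:4]2(CC#N)CCCC[C@H:9]12`. N1 is bound to C9, and N3 is bound to C4. The ethyl group stays on N1, and the cyanomethyl group stays on C4. A new ring of five atoms closes: N1, N2, N3, C4, C9. It shares C4 and C9 with the six-membered ring. Between N2 and N3 the product has a double bond, and the formal charges are gone from the drawing. C4 and C9 are stereocentres as drawn.

Two bonds form: N1-C9 and N3-C4. C9-C4 drops to a single bond. N1-N2 drops to a single bond. I commit to that reading of the drawing. The open matters lie along the path.

Unless the sentence names something else, read every energy as electronic energy at B3LYP-D3(BJ)/def2-SVP in the gas phase and every barrier as measured from the complex of the two partners. By bond order is meant the Wiberg bond order in the IAO basis.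

The atoms to look at are N1 and C9, then N3 and C4. 5% into the stretch of the path in which the bonds change, the electronic energy at B3LYP-D3(BJ)/def2-SVP in the gas phase stands at 12.3 kcal/mol above the complex of the two partners; N1-C9 is 2.45 Å long (bond order 0.07), N3-C4 is 2.55 Å long (0.06).

How high is the barrier? The calculation finds a 21.6 kcal/mol barrier in electronic energy above the complex of the two partners at B3LYP-D3(BJ)/def2-SVP in the gas phase. Beside it stands a 26.4 kcal/mol barrier in electronic energy above the complex of the two partners at ωB97M-V/def2-TZVP//B3LYP-D3(BJ)/def2-SVP in the gas phase.

Where does the transition state lie? The transition state lies at 44% of the stretch of the path in which the bonds change.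

I go back to N1-C9 and N3-C4 at that place. 44% into the stretch of the path in which the bonds change, the electronic energy at B3LYP-D3(BJ)/def2-SVP in the gas phase stands at 21.6 kcal/mol above the complex of the two partners; N1-C9 is 2.13 Å long (bond order 0.35), N3-C4 is 2.11 Å long (0.37).

From the point at 44% of that stretch the energy has 40.3 kcal/mol yet to fall to the minimum at the product end of the path. I write down a reaction energy of -18.7 kcal/mol in electronic energy between the minima at the two ends of the path at B3LYP-D3(BJ)/def2-SVP in the gas phase.

How far have the bond changes come at the transition state? Judged by how far the bond changes have come at the transition state, 37% on average (under 40% early, over 60% late), the transition state is early; the per cent of the stretch says where it lies on the way, which is another measure.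

The path runs in one stage.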